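A phenyl group on one molecule, a methyl group and an acetoxymethyl group on the other: these are the substituents beside the reacting atoms in `c1ccc([C:7]#[N+:2][S-:8])cc1.CC(=O)OC[C:6]#[C:4]C>>CC(=O)OC[c:6]1[s:8][n:2][c:7](-c2ccccc2)[c:4]1C`. As drawn, from left to right, this step is a 1,3-dipolar cycloaddition of a nitrile sulfide to an alkyne. The nitrile sulfide `[S-:8][N+:2]#[C:7]c1ccccc1` is a chain of three heavy atoms: C7 carries the phenyl group and is drawn with a triple bond to N2, which stands in the middle, and S8 is the terminal atom, bonded to N2 alone. The drawing puts a formal positive charge on N2 and a formal negative charge on S8. In the alkyne `C[C:4]#[C:6]COC(C)=O`, C4 carries the methyl group and C6 carries a methylene group, whose oxygen is the alcohol-side oxygen of an acetate ester. Neither alkyne carbon bears a hydrogen. Two bonds form: C7-C4 joins the phenyl-bearing carbon to the methyl-bearing carbon, and S8-C6 joins the terminal sulfur to the carbon next to the methylene group. C7-N2 and C4-C6, each drawn triple in its reactant, are ring bonds in the product. The product as drawn has no formal charges. That product, `CC(=O)OCc1snc(-c2ccccc2)c1C`, is a five-membered ring of three carbons, one nitrogen and one sulfur, and each of its carbons bears a substituent. The structures are the gas-phase ones throughout, and a solvent model is laid on them in single-point calculations; a barrier is counted from the separated molecules; barriers are told in electronic energy, at B3LYP-D3(BJ)/def2-SVP. For this step the calculation gives a barrier of 8.6 kcal/mol in the gas phase and of 9.8 kcal/mol in a conductor-like polarizable continuum model of toluene; the shift with the change of medium is +1.2 kcal/mol. Looking at all 413 counted steps of this class, this change of medium moves the barrier by +1.3 kcal/mol in the median; +1.0 kcal/mol to +2.0 kcal/mol covers eight of ten steps; this step, itself counted, lies within that span. For a further step that belongs to this class, the barrier in the conductor-like model of toluene is estimated as the one in the gas phase plus 1.3 kcal/mol; the margin on that is 0.7 kcal/mol (so far does the span reach from its median); the margin tells how well the one medium's barrier can stand in for the other's, nothing on the continuum model's accuracy; more than half of the median shift is margin here (0.7 kcal/mol of 1.3 kcal/mol): the direction carries to a further step, the size much less so. Carried out on this step, the rule gives 8.6 kcal/mol plus 1.3 kcal/mol, that is 9.9 kcal/mol; the calculation in the conductor-like model of toluene gives 9.8 kcal/mol; the gap, 0.1 kcal/mol, lies inside the margin; without the 1.3 kcal/mol of the rule the gap is 1.2 kcal/mol.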